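`C=C[N:2]=[N+:5]=[N-:8].CC(=O)OCC[C:4]#[CH:6]`

A vinyl group sits on N2 of the azide, and a two-carbon chain ending in an acetate ester sits on C4 of the alkyne, in the reaction drawn as `C=C[N:2]=[N+:5]=[N-:8].CC(=O)OCC[C:4]#[CH:6]>>C=C[n:2]1[n:5][n:8][cH:6][c:4]1CCOC(C)=O`. As drawn, from left to right, this step is a 1,3-dipolar cycloaddition of an azide to an alkyne. The azide `C=C[N:2]=[N+:5]=[N-:8]` has its three nitrogens in a chain, N2, N5 and N8, with the formal plus charge on N5 and the formal minus charge on N8. The alkyne `[CH:6]#[C:4]CCOC(C)=O` is terminal: C6 carries a hydrogen, and two methylene groups lie between C4 and the ester oxygen. N2-C4 forms and joins the nitrogen bearing the vinyl group to the carbon bearing the chain. N8-C6 forms and joins the end nitrogen to the carbon bearing the hydrogen. The product `C=C[n:2]1[n:5][n:8][cH:6][c:4]1CCOC(C)=O` is a five-membered ring of N2, N5, N8, C6 and C4, and it carries no formal charge. C4-C6, a triple bond in the alkyne, and N2-N5 and N5-N8, double bonds in the azide, are ring bonds in the product. Every barrier is taken from the separated molecules; one level serves throughout, B3LYP-D3(BJ)/def2-SVP, and the energies are electronic; no structure was relaxed in a solvent model: each such model acts on the gas-phase geometries as they are. The barrier of this step is 13.3 kcal/mol in a conductor-like polarizable continuum model of acetonitrile, 12.2 kcal/mol in the SMD (solvation model based on density) continuum model of acetonitrile, and the shift is -1.1 kcal/mol. With 465 steps of this class counted, the shift of the barrier has -1.1 kcal/mol as its median and -1.3 kcal/mol to -0.8 kcal/mol as the span of eight in ten; this step is one of the counted; it lies within that span. Where a further step of this class comes in, the estimate of the barrier in the SMD model of acetonitrile is the value in the conductor-like model of acetonitrile less 1.1 kcal/mol, the margin being 0.3 kcal/mol, the span's greatest distance from the median; the margin is as wide as the shift scatters in the class and says nothing of a model's accuracy. For the step at hand, 13.3 kcal/mol less 1.1 kcal/mol gives 12.2 kcal/mol, the very value computed in the SMD model of acetonitrile, to the tenth; without the 1.1 kcal/mol of the rule the gap is 1.1 kcal/mol. On the same geometries the more reliable ωB97M-V/def2-TZVP puts this step's gas-phase barrier 7.3 kcal/mol higher than B3LYP-D3(BJ)/def2-SVP does.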